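At the reactant end of the path stands `Clc1cccc([C@@H:4]2[CH:2]=[CH:1][CH2:3][N:9]=[N:5]2)c1`, a six-membered ring in which an azo unit, N9 and N5 joined by a double bond, is held between two saturated carbons. C4 carries the chlorophenyl group and is bonded to N5. C3 is a methylene carbon and is bonded to N9. Between them runs the carbon chain from C4 through C2 and C1 to C3, with the ring's only carbon-carbon double bond at C2-C1.

The products are `Clc1cccc(/[CH:4]=[CH:2]\[CH:1]=[CH2:3])c1` and `[N:9]#[N:5]`. Reading one drawing against the other gives the list of changes. C4-N5 breaks and C3-N9 breaks, and with them the ring opens and the two nitrogens leave as one molecule. C4-C2 rises to a double bond, as does C1-C3, while C2-C1 drops to a single bond. The link between N9 and N5, drawn double in the ring, is drawn triple in the free molecule.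

The drawings leave several things open. How high is the barrier for the release of dinitrogen? Where on the path does the transition state lie? Does the path run through one stage or through several? How far has each of the two carbon-nitrogen bonds come at a given point?

Two conventions are needed for what follows. For the bonds, charges are IAO charges and bond orders are Wiberg bond orders in the IAO basis. For the energies, unless something else is named, an energy here is an electronic energy at B3LYP-D3(BJ)/def2-SVP in the gas phase, and a barrier is counted from the minimum at the reactant end of the path.

The place to begin looking is the pair of carbon-nitrogen bonds near the start of the stretch, one at the aryl-bearing carbon and one at the methylene carbon. In the calculation, 3% into the stretch of the path in which the bonds change, the electronic energy at B3LYP-D3(BJ)/def2-SVP in the gas phase stands at 2.4 kcal/mol above the minimum at the reactant end of the path; C4-N5 is 1.65 Å long (bond order 0.82), C3-N9 is 1.53 Å long (0.92).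

Next comes the top of the profile. The computed path places it as follows: the transition state lies at 30% of the stretch of the path in which the bonds change. In terms of progress, judged by how far the bond changes have come, the transition state is early. For the climb itself the calculation gives a barrier in electronic energy above the minimum at the reactant end of the path at B3LYP-D3(BJ)/def2-SVP in the gas phase that comes to 8.6 kcal/mol. A single-point energy on the same geometries yields a barrier in electronic energy above the minimum at the reactant end of the path at ωB97M-V/def2-TZVP//B3LYP-D3(BJ)/def2-SVP in the gas phase that comes to 13.2 kcal/mol.

As to the form of the profile, the path has a single stage. For each of the two breaking bonds the midpoint of its change can be located. On the aryl side, C4-N5 is half changed at 33% of the stretch of the path in which the bonds change. On the methylene side, C3-N9 is half changed at 42% of that stretch.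

What remains is the far end of the stretch, where the question is what is left of the two contacts between the carbon chain and the departing nitrogens, and where the energy stands. There, 98% into the stretch of the path in which the bonds change, the electronic energy at B3LYP-D3(BJ)/def2-SVP in the gas phase stands at 21.8 kcal/mol below the minimum at the reactant end of the path; C4-N5 is 2.53 Å long (bond order 0.05), C3-N9 is 2.47 Å long (0.06).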